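The bonds to make and break in this step can be read from `O/N=[CH:3]\[C:6](=[O:1])[NH:8]O>>[O+:1]#[C-:6].O/N=[CH:3]\[NH:8]O`: N8-C3 forms, while C6-C3 and N8-C6 break. By its class are meant the steps of two public data sets, computed anew, that share its pattern of bonds formed, broken and changed in order between the same elements. The reactant, `[O:1]=[C:6](/[CH:3]=N\O)[NH:8]O`, is an open chain with two carbons in its backbone and no formal charges. C3 is the carbon of an oxime: it carries one hydrogen, a double bond to the oxime nitrogen and a single bond to C6. That oxime nitrogen bears a hydroxyl group. C6 is a carbonyl carbon, with O1 double-bonded to it and with C3 and N8 as its two other neighbours. N8 carries one hydrogen and one hydroxyl group, and this end of the molecule is a hydroxamic acid. The oxime nitrogen, both hydroxyl groups and the hydrogens on C3 and N8 stay on the atoms that hold them in the reactant. C6 is held to the rest of the molecule by C6-C3 and N8-C6 alone, and both of these break, so C6 departs with O1 as `[C-:6]#[O+:1]`. C6-O1 rises to a triple bond, drawn with a positive charge on O1 and a negative charge on C6. The other product, `O/N=[CH:3]\[NH:8]O`, has the new N8-C3 bond: C3 now bears the oxime nitrogen, its hydrogen and N8, so a single carbon links the two nitrogens, and each nitrogen has its hydroxyl group. At the saddle point C3, C6 and N8 form a three-membered ring, and C6-O1 lies outside that ring.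

Both barriers are electronic energies in the gas phase, counted from the minimum at the reactant end of the path, on geometries from B3LYP-D3(BJ)/def2-SVP. +0.1 kcal/mol: by so much this step's barrier moves from M06-2X/def2-TZVP, 80.8 kcal/mol, to ωB97M-V/def2-TZVP, 80.9 kcal/mol. The class's own record, 58 steps computed alike: a median move of +0.1 kcal/mol, eight of ten from -0.9 kcal/mol to +0.8 kcal/mol: this step lies inside that span. The class's median move, +0.1 kcal/mol, is small: what counts on a next step of this class computed alike is the allowance: the barrier at M06-2X/def2-TZVP with the median added came within 1.0 kcal/mol of the barrier at ωB97M-V/def2-TZVP in eight of ten or more of these steps. For this step the sum is 80.9 kcal/mol and the barrier at ωB97M-V/def2-TZVP 80.9 kcal/mol: 0.0 kcal/mol apart, within the allowance; without the median added the miss is 0.1 kcal/mol; this step is one of the 58 steps counted.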